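Start with what you can read off the drawing: the groups on and next to the reacting atoms in `CC(=O)[C:1]#[N+:2][O-:8].CCO[C:5]#[CH:9]>>CCO[c:5]1[o:8][n:2][c:1](C(C)=O)[cH:9]1`. The step drawn here, read from left to right, is a 1,3-dipolar cycloaddition of a nitrile oxide to an alkyne.

What sits on the left-hand side? In `CC(=O)[C:1]#[N+:2][O-:8]`, C1 carries an acetyl group, whose carbonyl carbon stands right next to this reacting carbon. The formal charges lie in the same molecule, with plus on N2 and minus on O8. And the partner? In `[CH:9]#[C:5]OCC`, the triple bond joins C5 and C9. You find an ethoxy group on C5, with its oxygen right next to that carbon, and one hydrogen on C9. The two ends of this triple bond are different, and you can trace each one across the arrow.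

What stands on the right-hand side? One molecule, `CCO[c:5]1[cH:9][c:1](C(C)=O)[n:2][o:8]1`, a neutral five-membered ring of O8, N2, C1, C9 and C5. Count the molecules as well: two on the left, one on the right.

Which bonds are new? Two of them. C1-C9 forms, joining the carbon with the acetyl group to the carbon with the hydrogen. O8-C5 forms, joining the oxygen to the carbon with the ethoxy group. And which are gone? The drawing shows no bond that breaks outright. C1-N2 and C9-C5 are triple no more, each now a bond of the ring, and the formal charges on N2 and O8 have disappeared.

The two reaction energies told here are taken between the separate, relaxed molecules of the two sides, as the product side's energy less the reactant side's; everything here is at B3LYP-D3(BJ)/def2-SVP in the gas phase, the geometries and harmonic frequencies too; in this class two molecules become one; each species counts as an ideal gas at 1 atm, 298.15 K. The correction of this step is +18.2 kcal/mol: its reaction energy is -93.2 kcal/mol in electronic energy and -75.0 kcal/mol in free energy. +14.9 kcal/mol is the entropy term by itself: two freely moving molecules have become one, which trades translation and rotation for vibration; the remaining +3.3 kcal/mol of the correction comes from zero-point energy and thermal enthalpy. Whatever the class, over 22,021 computed steps in which two molecules become one, the largest with 28 non-hydrogen atoms, the corrections centre on a median of +18.1 kcal/mol, with four in five between +16.1 kcal/mol and +19.7 kcal/mol; a step of an unknown class can go by this: add 18.1 kcal/mol to its electronic reaction energy, give or take 2.0 kcal/mol. That margin comes from the classes counted, most of them cycloadditions, and does not hold for every class: many steps that join two molecules add only about 15 kcal/mol. +18.6 kcal/mol is the median correction of 231 counted steps of this one class; four in five of them lie from +17.1 kcal/mol to +20.4 kcal/mol; this step lies inside that range. For a further step of the class: add 18.6 kcal/mol to its electronic reaction energy to obtain the one in free energy; margin 1.8 kcal/mol, as far as that range reaches from the median; such a margin covers the correction alone and says nothing of how accurate either reaction energy is. Here the rule by the count of molecules yields -75.1 kcal/mol and the calculation -75.0 kcal/mol: a gap of 0.1 kcal/mol, inside that rule's margin of 2.0 kcal/mol. By the class's rule the estimate is -93.2 kcal/mol plus 18.6 kcal/mol, or -74.6 kcal/mol: a gap of 0.4 kcal/mol to the computed -75.0 kcal/mol, inside that rule's margin of 1.8 kcal/mol; here the coarser rule comes nearer.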